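Note to self on this one. The forecaster had the structures, the bonds that change, the level, the medium and the question, and it had none of the computed numbers. The step as drawn: `C1CC1[N+:7](=[CH2:4])[O-:6].CC(=O)OC[C:2]#[C:1]C>>CC(=O)OC[C:2]1=[C:1](C)[CH2:4][N:7](C2CC2)[O:6]1`. The step drawn here, read from left to right, is a 1,3-dipolar cycloaddition of a nitrone to an alkyne. Partner A is `[CH2:4]=[N+:7]([O-:6])C1CC1`, which bears C4, O6 and N7, and partner B is `C[C:1]#[C:2]COC(C)=O`, which bears C1 and C2.

Reading the drawing: N7 carries the cyclopropyl ring, O6 and the methylene carbon C4, with a formal positive charge on N7 and a negative one on O6. On the alkyne, C1 bears the methyl group and C2 bears the acetoxymethyl arm. Two bonds form, C4-C1 and O6-C2, and the product ring closes with five atoms: O6, N7, C4, C1 and C2. C4-N7 drops to a single bond. C1-C2 is drawn triple on the left and double on the right.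

Now the forecast. The forecaster judged that the two alkyl-type ends of the alkyne gave the partners little electronic bias. It reasoned that an unactivated internal alkyne should face a barrier noticeably above that of an electron-poor alkyne. It expected the loss of translational and rotational entropy to add a free-energy penalty on top. For the geometry, the forecaster reasoned that the forming carbon-carbon distance should be a little shorter than the forming carbon-oxygen distance because the oxygen end was the more ionic contact. It expected the step to release energy, with two new sigma bonds paid for by pi bonding. The forecaster concluded that the transition state would lie at a central position along the path.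

On to the calculation, starting with the shape of the path. The path has a single stage. Its saddle point shows a single imaginary frequency of 391i cm-1. For the motion across that saddle, C4-C1 makes up 71% of the stretching of the two forming bonds in the imaginary mode, and O6-C2 makes up 29% of the stretching of the two forming bonds in the imaginary mode.

Next, the geometry of the two contacts, one at a time. The carbon end of the dipole meets the alkyne with a C4-C1 distance of 2.13 Å at the transition state, and the finished bond comes to a C4-C1 distance of 1.51 Å at the product end of the path. The blind forecast of 2.20 Å for C4-C1 at the transition state proved 0.07 Å too long, which counts as a hit. The oxygen end stands at an O6-C2 distance of 2.15 Å, and its finished bond comes to an O6-C2 distance of 1.37 Å at the product end of the path. The blind forecast of 2.30 Å for O6-C2 at the transition state proved 0.15 Å too long, which counts as a hit.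

Lengths say one thing, electrons another, so bonding comes next. The charges are IAO charges and the bond orders are of Wiberg's kind, in the IAO basis, at B3LYP-D3(BJ)/def2-SVP. The two new bonds show a C4-C1 bond order of 0.37 at the transition state and an O6-C2 bond order of 0.29. The bonds of the nitrone and the alkyne stand at a C4-N7 bond order of 1.37, a C1-C2 bond order of 2.41 and an N7-O6 bond order of 1.23. The pair of new bonds has a synchronicity of 0.85 at the transition state. Measured as progress, C4-C1 has covered 37% of the way to its product bond order at the transition state, and O6-C2 has covered 28% of the way to its product bond order. The two forming bonds have made 33% of their change in bond order on average. On the position of the saddle point, the blind forecast that the transition state would be central does not hold: the transition state is early.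

Then the charges, each atom at both points. O6 has a charge of -0.52 e on O6 at the reactant end of the path and then a charge of -0.44 e on O6 at the transition state. C4 has a charge of -0.27 e on C4 at the reactant end of the path and then a charge of -0.19 e on C4 at the transition state. On the alkyne, C1 has a charge of -0.04 e on C1 at the reactant end of the path and then a charge of -0.07 e on C1 at the transition state. C2 has a charge of -0.07 e on C2 at the reactant end of the path and then a charge of -0.02 e on C2 at the transition state. Between the molecules, partner A has given up 0.03 e of charge at the transition state, and partner B has taken up 0.03 e of charge at the transition state.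

Energies last. Here the level is ωB97M-V/def2-TZVP//B3LYP-D3(BJ)/def2-SVP in the gas phase, energies are told in free energy (harmonic, 1 M) and a barrier is measured from the separated molecules, save where something else is named. Partner A has the HOMO of partner A at -6.1 eV at B3LYP-D3(BJ)/def2-SVP and the LUMO of partner A at -0.7 eV at B3LYP-D3(BJ)/def2-SVP. Partner B has the HOMO of partner B at -7.1 eV at B3LYP-D3(BJ)/def2-SVP and the LUMO of partner B at 0.2 eV at B3LYP-D3(BJ)/def2-SVP. Across the two molecules, the gap from the HOMO of partner A to the LUMO of partner B at B3LYP-D3(BJ)/def2-SVP, 6.4 eV, and the gap from the HOMO of partner B to the LUMO of partner A at B3LYP-D3(BJ)/def2-SVP, 6.4 eV, are about the same.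

Bending partner A into its saddle geometry costs an electronic distortion energy of partner A of 13.9 kcal/mol at B3LYP-D3(BJ)/def2-SVP in the gas phase. The same bending of partner B costs an electronic distortion energy of partner B of 11.8 kcal/mol at B3LYP-D3(BJ)/def2-SVP in the gas phase. Against those costs stands an electronic interaction energy of -18.6 kcal/mol between the two distorted partners at the transition state at B3LYP-D3(BJ)/def2-SVP in the gas phase. The full step, from start to finish, comes with a -35.7 kcal/mol reaction energy in free energy (harmonic, 1 M) between the separate, relaxed molecules of the two sides at ωB97M-V/def2-TZVP//B3LYP-D3(BJ)/def2-SVP in the gas phase.

That leaves the climb. The electronic profile has a barrier that comes to 7.2 kcal/mol in electronic energy above the separated molecules at B3LYP-D3(BJ)/def2-SVP in the gas phase. The free-energy profile has a barrier that comes to 26.5 kcal/mol in free energy (harmonic, 1 M) above the separated molecules at ωB97M-V/def2-TZVP//B3LYP-D3(BJ)/def2-SVP in the gas phase. The blind forecast of 23.0 kcal/mol for the barrier in free energy (harmonic, 1 M) above the separated molecules at ωB97M-V/def2-TZVP//B3LYP-D3(BJ)/def2-SVP in the gas phase proved 3.5 kcal/mol too low.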